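The question is what barrier the step `C[C:6]1(O)C[C:4]1(N)[OH:2].[NH:7]=[CH2:8]>>C[C:6](O)(C[C:4](N)=[O:2])[CH2:8][NH2:7]` has, where that barrier stands among the steps of its class, and what to allow for on a next step of the class.

In the three-membered ring of `C[C:6]1(O)C[C:4]1(N)[OH:2]`, C4 carries an amino group and the hydroxyl group O2-H2, while its ring neighbour C6 carries a methyl group and a second hydroxyl group. Neither of these two carbons bears a hydrogen, and the third ring member is an unlabelled methylene group bonded to both. The partner `[CH2:8]=[NH:7]` is an imine with a methylene end, C8, doubly bonded to N7, a nitrogen that bears one hydrogen and no other group. Steps of two public data sets, computed anew, with the same pattern of forming, breaking and order-changing bonds between the same elements make up its class.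

Two bonds break in this step. C6-C4 is the ring bond between the two substituted carbons, and its loss opens the three-membered ring; O2-H2 is the other, and it releases H2 from the hydroxyl group on C4. Two bonds form: C6-C8 joins the ring carbon C6 to the methylene end of the imine, and N7-H2 gives the nitrogen its second hydrogen. C4-O2 rises to a double bond, and C8-N7 drops to a single bond. At the saddle point the reacting atoms C6, C4, O2, H2, N7 and C8 form a ring of six atoms.

New in `C[C:6](O)([CH2:8][NH2:7])C[C:4](N)=[O:2]` is an open chain: C6 now bears an aminomethyl group made of C8 and N7, and C4 is the carbon of an amide group, with O2 as its doubly bonded oxygen.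

Gas phase, electronic energies, barriers from the separated molecules; the geometries come from B3LYP-D3(BJ)/def2-SVP. At M06-2X/def2-TZVP this step's barrier is 23.0 kcal/mol, at ωB97M-V/def2-TZVP 24.2 kcal/mol: a move by +1.2 kcal/mol. Eight of ten of the 130 steps of its class computed alike show a move between -0.6 kcal/mol and +1.4 kcal/mol, with a median of +0.6 kcal/mol: this step lies inside that span. Add the class's median to a barrier at M06-2X/def2-TZVP: in eight of ten or more of these steps the sum lay within 1.2 kcal/mol of the barrier at ωB97M-V/def2-TZVP; on a next step of the class allow for as much. This step's own sum, 23.6 kcal/mol, misses its barrier at ωB97M-V/def2-TZVP by 0.6 kcal/mol: within the allowance; taken as it is, the barrier at M06-2X/def2-TZVP misses that at ωB97M-V/def2-TZVP by 1.2 kcal/mol; this step is one of the 130 steps counted.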